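`N/[CH:3]=[CH:4]\O.C=[CH:1][NH:8]N`

Which bonds have to be made and broken between C1, C3, C4 and N8 in `N/[CH:3]=[CH:4]\O.C=[CH:1][NH:8]N>>C=[CH:1][CH:4](O)[CH:3](N)[NH:8]N`? The bonds that change in this step: a carbon-carbon bond forms, a carbon-nitrogen bond forms, a carbon-nitrogen bond breaks and a carbon-carbon double bond becomes a single bond; the members of its class, steps that start from two molecules, drawn from a public data set and recomputed here, share this pattern. For the class it counts which bonds change and which of them share an atom, nothing else in the molecules; no member has more than 10 non-hydrogen atoms.

Put the labels on that yourself: C1-C4 forms, N8-C3 forms, N8-C1 breaks, and C4-C3 drops to a single bond. What are you looking at in each molecule? The left-hand one is a two-carbon alkene with its double bond between C3 and C4. C3 carries an amino group and one hydrogen, and C4 carries a hydroxyl group and one hydrogen. The right-hand one is a hydrazine with a vinyl group on one nitrogen. That nitrogen is N8, which bears one hydrogen and the terminal amino nitrogen. C1 is the inner vinyl carbon, double-bonded to a methylene end and singly bonded to N8, with one hydrogen of its own. What do the reacting atoms do at the saddle point? There C1, C4, C3 and N8 form a ring of four atoms. And what is new in the product? C1 bears C4 where it bore N8, and C3 bears N8 beside its amino group, which gives you a chain running from the vinyl group through C4 and C3 to N8.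

On geometries from B3LYP-D3(BJ)/def2-SVP throughout: electronic energies in the gas phase, with barriers from the separated molecules. 58.4 kcal/mol at B3LYP/def2-SVP, 52.0 kcal/mol at B3LYP-D3(BJ)/def2-SVP: this step's barrier moves by -6.4 kcal/mol between the two. That move has a median of -7.1 kcal/mol in its class (217 steps computed alike) and runs from -9.3 kcal/mol to -5.9 kcal/mol in eight of ten: this step lies inside that span. What to allow for on a next step of this class computed alike: 2.2 kcal/mol around the barrier at B3LYP/def2-SVP with the class's median added, as in eight of ten or more of these steps. Taken as it is, this step's barrier at B3LYP/def2-SVP misses the one at B3LYP-D3(BJ)/def2-SVP by 6.4 kcal/mol; once the median is added the distance is 0.7 kcal/mol (the sum: 51.3 kcal/mol): within the allowance. This step is one of the 217 steps counted.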